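`C/[N+:7]([CH2-:1])=[CH:9]\C#N.C[C:2]#[CH:4]`

The bonds to be made are C9-C2 and C1-C4, and the step that asks for them is `C/[N+:7]([CH2-:1])=[CH:9]\C#N.C[C:2]#[CH:4]>>C[N:7]1[CH2:1][CH:4]=[C:2](C)[C@@H:9]1C#N`. The step drawn here, read from left to right, is a 1,3-dipolar cycloaddition of an azomethine ylide to an alkyne.

On the left stand two molecules. The ylide `[CH2-:1]/[N+:7](C)=[CH:9]/C#N` has a methylene end at C1 with a formal negative charge, and N7 with a formal positive charge and a methyl group; its double bond joins N7 to C9, which bears the cyano group. The alkyne is propyne, `[CH:4]#[C:2]C`, whose triple bond C2-C4 has a methyl group on C2 and a hydrogen on C4. On the right stands one molecule, `C[C:2]1=[CH:4][CH2:1][N:7](C)[C@H:9]1C#N`, with a five-membered ring of N7, C1, C4, C2 and C9. The new bond C9-C2 joins the cyano-bearing carbon to the methyl-bearing alkyne carbon; the new bond C1-C4 joins the methylene end to the terminal alkyne carbon. C2-C4 is a double bond in the ring, and the ylide's double bond is a single bond there. No bond breaks as drawn. Both formal charges are gone from the product. C9 is a stereocentre as drawn.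

The level is B3LYP-D3(BJ)/def2-SVP in the gas phase, for geometries and harmonic frequencies too; the two reaction energies told here are taken between the separate, relaxed molecules of the two sides, as the product side's energy less the reactant side's; the class is one in which two molecules become one. In electronic energy the reaction energy is -72.6 kcal/mol, with zero-point energy -67.7 kcal/mol: this step's correction comes to +4.9 kcal/mol. Every vibration keeps some energy even at absolute zero, its zero-point energy; one molecule made from two has more vibrations than the two had together. Across all classes, over 22,029 computed steps in which two molecules become one (none larger than 28 non-hydrogen atoms), the corrections have their median at +4.5 kcal/mol; +3.4 kcal/mol to +5.6 kcal/mol holds four in five; without a class to go by, the estimate is the electronic reaction energy plus 4.5 kcal/mol, give or take 1.1 kcal/mol. That margin comes from the classes counted, most of them cycloadditions, and holds less often outside them. Within the class, over 482 counted steps, the correction has its median at +4.8 kcal/mol; +4.2 kcal/mol to +5.8 kcal/mol holds four of five; this step's own correction lies inside that range. With the class known, add 4.8 kcal/mol to a further step's electronic reaction energy to get the one with zero-point energy, with a margin of 1.0 kcal/mol, as far as that range reaches from the median; both margins are on the correction between the two kinds of energy, neither on the level's own error. For this step the coarser estimate is -68.1 kcal/mol, the computed value -67.7 kcal/mol: 0.4 kcal/mol away, inside the coarser rule's margin of 1.1 kcal/mol. With the class's median instead, -72.6 kcal/mol plus 4.8 kcal/mol makes -67.8 kcal/mol, 0.1 kcal/mol away from the computed -67.7 kcal/mol, inside the class's margin of 1.0 kcal/mol; the nearer estimate is the class's.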